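The step as drawn, with its reacting atoms labelled, is `FC(F)[C:3]#[N+:9][S-:7].C[C:8](c1cccnc1)=[CH2:5]>>C[C@@:8]1(c2cccnc2)[C:3](C(F)F)=[N:9][S:7][CH2:5]1`. As drawn, from left to right, this step is a 1,3-dipolar cycloaddition of a nitrile sulfide to an alkene. Two new bonds are needed: C3-C8, between the nitrile carbon and the substituted alkene carbon, and S7-C5, between the terminal sulfur and the methylene end of the alkene. C3-N9, drawn as a triple bond on the left of the arrow, drops to a double bond on the right. C8-C5, drawn as a double bond on the left, drops to a single bond on the right. Every atom of the two reactants stands in the one product, and no fragment departs. The nitrile sulfide `FC(F)[C:3]#[N+:9][S-:7]` bears a formal positive charge on N9 and a formal negative charge on S7, and a difluoromethyl group stands on its reacting carbon, C3. The alkene `[CH2:5]=[C:8](C)c1cccnc1` has both of its substituents on C8: a methyl group and a pyridine ring, attached at the position meta to the ring nitrogen. Its other end, C5, is a methylene group. The product `C[C@:8]1(c2cccnc2)[CH2:5][S:7][N:9]=[C:3]1C(F)F` is one neutral molecule with a five-membered ring in which sulfur and nitrogen are direct neighbours. The formal charges of the nitrile sulfide are gone from its drawing. C8 becomes a quaternary stereocentre, drawn as one enantiomer. A reaction energy here is the product side's energy less the reactant side's, taken between the separate, relaxed molecules of the two sides; the level is B3LYP-D3(BJ)/def2-SVP in the gas phase, for geometries and harmonic frequencies too; in this class two molecules become one. This step has an electronic reaction energy of -49.1 kcal/mol; with zero-point energy it stands at -45.5 kcal/mol: a correction of +3.6 kcal/mol. The correction is a change in zero-point energy, the energy that every vibration keeps even at absolute zero: where two molecules join, part of their translation and rotation turns into new vibrations, which add to the product side's zero-point energy. For the 22,029 computed steps of whatever class in which two molecules become one, the largest with 28 non-hydrogen atoms, the middle one of the corrections is +4.5 kcal/mol; four in five stay between +3.4 kcal/mol and +5.6 kcal/mol; where no class is known, add 4.5 kcal/mol to the electronic reaction energy and keep a margin of 1.1 kcal/mol. That count is mostly of cycloadditions, though, and a whole class of any kind can lie outside its margin. Counting this class alone, 792 steps give a median correction of +3.8 kcal/mol, four in five between +3.3 kcal/mol and +4.6 kcal/mol; this step's own correction lies inside that range. To estimate the reaction energy with zero-point energy of a further step of this class, add 3.8 kcal/mol to its electronic reaction energy and allow 0.8 kcal/mol, that range's farthest reach from its median; both margins are on the correction between the two kinds of energy, neither on the level's own error. Here the rule by the count of molecules yields -44.6 kcal/mol and the calculation -45.5 kcal/mol: a gap of 0.9 kcal/mol, inside that rule's margin of 1.1 kcal/mol. By the class's rule the estimate is -49.1 kcal/mol plus 3.8 kcal/mol, or -45.3 kcal/mol: a gap of 0.2 kcal/mol to the computed -45.5 kcal/mol, inside that rule's margin of 0.8 kcal/mol; on this step the class's rule is the closer of the two. On the same geometries the more reliable ωB97M-V/def2-TZVP gives this step an electronic reaction energy of -57.5 kcal/mol.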